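In `[CH:8]#[N+:9][NH-:4].CN(C)[C:5]#[N:6]>>CN(C)[c:5]1[nH:4][n:9][cH:8][n:6]1` two bonds have to be made, C8-N6 and N4-C5, while C8-N9 drops to a double bond and N6-C5 drops to a double bond when the product ring is drawn with localised bonds. The step drawn here, read from left to right, is a 1,3-dipolar cycloaddition of a nitrile imine to a nitrile. The nitrile imine `[CH:8]#[N+:9][NH-:4]` is a chain of three heavy atoms: C8, N9 and N4. C8 carries one hydrogen and is joined to N9 by a triple bond. N9 bears a formal positive charge and is joined to N4 by a single bond. N4 carries one hydrogen and a formal negative charge. Each terminal atom of this chain thus has a hydrogen as its sole substituent. The nitrile `CN(C)[C:5]#[N:6]` has C5 and N6 joined by a triple bond. C5 bears a dimethylamino group through the amine nitrogen, and N6 is terminal. The new bonds link the termini of the chain to the two atoms of the nitrile: the carbon terminus C8 to N6, and the nitrogen terminus N4 to C5. N9-N4 is drawn as a single bond on both sides of the reaction. At the saddle point the reacting atoms N4, N9, C8, N6 and C5 form a ring of five atoms. The product `CN(C)[c:5]1[n:6][cH:8][n:9][nH:4]1` is a five-membered ring closed by the two new bonds, and the formal charges of the chain have vanished: C8 and N4 each still bear their hydrogen, C5 bears the dimethylamino group, and N6 and N9 are bare ring nitrogens. Gas phase, electronic energies, barriers from the separated molecules; the geometries come from B3LYP-D3(BJ)/def2-SVP. At B3LYP-D3(BJ)/def2-SVP this step's barrier is 3.5 kcal/mol, at B3LYP-D3(BJ)/def2-TZVP 6.1 kcal/mol: a move by +2.6 kcal/mol. Among the 32 steps of its class computed alike the median move is +3.3 kcal/mol; between +2.6 kcal/mol and +4.2 kcal/mol lie eight of ten: this step lies at the lower edge of that span. The barrier at B3LYP-D3(BJ)/def2-SVP with the class's median added came within 0.9 kcal/mol of the barrier at B3LYP-D3(BJ)/def2-TZVP in eight of ten or more of these steps: allow for as much on a next step of the class. For this step the sum is 6.8 kcal/mol and the barrier at B3LYP-D3(BJ)/def2-TZVP 6.1 kcal/mol: 0.7 kcal/mol apart, within the allowance; taken as it is, the barrier at B3LYP-D3(BJ)/def2-SVP misses that at B3LYP-D3(BJ)/def2-TZVP by 2.6 kcal/mol; this step is itself among the 32 steps counted.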